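`C[Si-:7](C)[S@H+:6]Cc1ccc(Br)cc1`

Two bonds have to be made and broken here, Si7-H6 and S6-H6, and you read both off this drawing: `C[Si-:7](C)[S@H+:6]Cc1ccc(Br)cc1>>C[SiH:7](C)[S:6]Cc1ccc(Br)cc1`.

As drawn, from left to right, this step is a shift of a hydrogen from sulfur to silicon in the Lewis adduct of a silylene with a single thiol molecule, the second half of the insertion into the S-H bond, computed in the gas phase.

What do you have on the left? One molecule, neutral overall, drawn with two formal charges: minus on Si7, plus on S6. Si7 carries two methyl groups and has three bonds in all, and a formal minus on a silicon with three bonds means one lone pair there. S6 bears H6 and a benzyl group, and the ring of that benzyl group has a bromine para to the methylene carbon. S6 also has three bonds, and its formal plus leaves it one lone pair. The drawing gives S6 a defined configuration on this side.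

And on the right? Again one molecule, a silane, an isomer of the left side, with no formal charge on any atom. Which bond is new? Si7-H6 forms, and it is the fourth bond at Si7, which has no lone pair in this drawing. Which bond is gone? S6-H6 breaks, and S6 ends up with two bonds and two lone pairs, with no configuration drawn.

For both reaction energies the reactant side's energy is taken off the product side's: a difference between the reactant and the product, each at its lowest located minimum; in this class one molecule becomes another; the level is B3LYP-D3(BJ)/def2-SVP in the gas phase, for geometries and harmonic frequencies too; the free energies refer to 298.15 K and to ideal gases at 1 atm each; by the entropy term is meant minus the temperature times the step's change of entropy: plus where entropy falls, minus where it rises. A correction of +1.1 kcal/mol leads from this step's reaction energy of -53.3 kcal/mol in electronic energy to -52.2 kcal/mol in free energy. +0.7 kcal/mol is the entropy term by itself: with the count of molecules unchanged, translation carries over and rotation nearly so; zero-point energy and thermal enthalpy make up the other +0.4 kcal/mol of the correction. Whatever the class, over 17,607 computed steps in which one molecule becomes another, the largest with 26 non-hydrogen atoms, +0.1 kcal/mol is the median correction, and from -1.6 kcal/mol to +3.1 kcal/mol lie four in five; a step of an unknown class can go by the rule by the count of molecules: its electronic reaction energy alone, with a margin of 3.0 kcal/mol. In this one class 141 steps are counted: median correction +1.3 kcal/mol, four fifths of them between +0.5 kcal/mol and +2.2 kcal/mol; the step told here stands inside that range. With the class known, add 1.3 kcal/mol to a further step's electronic reaction energy to get the one in free energy, with a margin of 0.9 kcal/mol (that range's widest reach from the median: at least four in five of the counted corrections are inside that margin); the margins told here describe the correction's spread, not the reaction energy's accuracy; a class whose margin is over half of its median (0.9 kcal/mol on 1.3 kcal/mol) settles the correction's sign in four cases of five and leaves its size between +0.5 kcal/mol and +2.2 kcal/mol: the sign carries over, the amount does not. On this step the rule by the count of molecules adds nothing: -53.3 kcal/mol against -52.2 kcal/mol computed, 1.1 kcal/mol apart, inside the count's margin of 3.0 kcal/mol. By the class's rule the estimate is -53.3 kcal/mol plus 1.3 kcal/mol, or -52.0 kcal/mol: a gap of 0.2 kcal/mol to the computed -52.2 kcal/mol, inside that rule's margin of 0.9 kcal/mol; here the class's rule comes nearer.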